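Let us start with what the forecaster had on the board: the structures, the bonds that change, the level and the medium, and no number from the calculation. We write the step as `C[CH:1]([NH:2][NH:5]N)[CH3:7]>>C[CH-:1]/[NH+:2]=[N:5]\N.[CH4:7]`. In `C[CH:1]([CH3:7])[NH:2][NH:5]N`, C1 is the central carbon of an isopropyl group: it carries two methyl groups, one of them C7, and N2. N2 is joined to N5, and N5 bears H5 and a terminal amino group. As drawn, C1-C7 breaks, N5-H5 breaks and C7-H5 forms. The methyl carbon C7 leaves with H5 as methane, `[CH4:7]`. The other product is `C[CH-:1]/[NH+:2]=[N:5]\N`, drawn with a formal negative charge on C1, a formal positive charge on N2 and a double bond between N2 and N5. The reacting atoms C7, C1, N2, N5 and H5 form a ring of five atoms at the transition state.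

The forecaster reasoned that the hydrogen would have to cross a bent geometry in that five-membered array. It reasoned that breaking a strong carbon-carbon bond would cost dearly, and it mistakenly thought that nothing on C1 would stabilize the negative charge, which in fact is stabilized by the adjacent positive N2 and delocalized onto N5. The forecaster judged the barrier from these costs. The forecaster assumed that the products would lie uphill, so that the transition state should resemble them. The forecaster expected a late transition state, with the carbon-carbon bond largely broken and the hydrogen well on its way to C7. The forecaster pictured both of these bonds at a stretched distance, and it guessed a value for each.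

Now we turn to the calculation. The level is ωB97M-V/def2-TZVP//B3LYP-D3(BJ)/def2-SVP in the gas phase and the energies are given in electronic energy, unless something else is named; a barrier is counted from the minimum at the reactant end of the path. Let us ask how high the saddle point stands. Keeping the structures of the saddle point and of the minima on both sides as B3LYP-D3(BJ)/def2-SVP gave them, the barrier in electronic energy above the minimum at the reactant end of the path in the gas phase is 69.8 kcal/mol at B3LYP-D3(BJ)/def2-SVP, 76.1 kcal/mol at M06-2X/def2-TZVP and 76.2 kcal/mol at ωB97M-V/def2-TZVP. The blind forecast of 68.0 kcal/mol for the barrier in electronic energy above the minimum at the reactant end of the path at ωB97M-V/def2-TZVP//B3LYP-D3(BJ)/def2-SVP in the gas phase was 8.2 kcal/mol too low. The overall balance of the step is a reaction energy of 28.6 kcal/mol in electronic energy between the minima at the two ends of the path at ωB97M-V/def2-TZVP//B3LYP-D3(BJ)/def2-SVP in the gas phase.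

Next we go to the geometry. Walking along the breaking carbon-carbon bond, we pass C1-C7 measuring 1.54 Å at the reactant end of the path and C1-C7 measuring 2.46 Å at the transition state. The forecast of 2.15 Å for C1-C7 was 0.31 Å too short. Now the new bond to the hydrogen, where we compare C7-H5 measuring 1.10 Å at the product end of the path with C7-H5 measuring 1.44 Å at the transition state. The forecast of 1.45 Å for C7-H5 was 0.01 Å too long, which counts as a hit. The bond that gives up the hydrogen shows N5-H5 measuring 1.02 Å at the reactant end of the path and N5-H5 measuring 1.27 Å at the transition state.

We need one more convention on the board. By bond order is meant the Wiberg bond order in the IAO basis, by charge the IAO charge, at B3LYP-D3(BJ)/def2-SVP. The three bonds around the hydrogen and the methyl carbon carry C7-H5 with a bond order of 0.45 at the transition state, C1-C7 with a bond order of 0.34 and N5-H5 with a bond order of 0.49. Along the chain we also find C1-N2 with a bond order of 1.39 and N2-N5 with a bond order of 1.03. The bond order of C1-C7 at the transition state, 0.34, is smaller than that of N5-H5, 0.49.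

How far has each bond come? C7-H5 has made 47% of its change in bond order at the transition state. C1-C7 has made 67% of its change in bond order. N5-H5 has made 46% of its change in bond order. Put in terms of progress, at the transition state, N5-H5 is less advanced than C1-C7. The path runs in one stage. On average the three forming and breaking bonds stand at 53% of their change in bond order at the transition state. The blind forecast that the transition state would be late does not hold: this is a central transition state.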